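`O=C1CC[N+:2](=[CH2:4])[N-:3]1.CC(=O)N[C:8](C)=[CH2:5]`

This case turns on one position, the group on C8 of the alkene, and five groups are tried there: acetamido, ethyl, methoxymethyl, cyclopropyl and ethoxy. The acetamido member may stand for the reaction as drawn: `O=C1CC[N+:2](=[CH2:4])[N-:3]1.CC(=O)N[C:8](C)=[CH2:5]>>CC(=O)N[C@:8]1(C)[N:3]2C(=O)CC[N:2]2[CH2:4][CH2:5]1`. Every member uses the same dipole, `[CH2:4]=[N+:2]1CCC(=O)[N-:3]1`. In it N2 bears the formal positive charge, N3 bears the formal negative charge, and the methylene carbon C4 is doubly bonded to N2. The alkene partners are `[CH2:5]=[C:8](C)NC(C)=O` for acetamido, `[CH2:5]=[C:8](C)CC` for ethyl, `[CH2:5]=[C:8](C)COC` for methoxymethyl, `[CH2:5]=[C:8](C)C1CC1` for cyclopropyl and `[CH2:5]=[C:8](C)OCC` for ethoxy. In each of them C5 is the methylene end, and C8 carries a methyl group beside the group that varies.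

Two bonds form in the same step, C4-C5 and N3-C8. C4-N2 and C5-C8 each drop to a single bond, and the drawn product carries no formal charge. Each product as drawn is a bicycle of two five-membered rings that share a nitrogen-nitrogen bond.

The varied group sits directly on C8, the atom that takes up N3, while C5 bears two hydrogens in every member. As drawn, the members fall into three groups by the atom that joins the varied group to C8. In the acetamido member that atom is a nitrogen, which also carries a hydrogen and a carbonyl carbon. In the ethoxy member it is an oxygen. In the ethyl, methoxymethyl and cyclopropyl members it is a carbon; in the methoxymethyl member an oxygen sits on that carbon, and in the cyclopropyl member that carbon belongs to a three-membered ring.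

The comparison is narrow in scope: one dipole, one alkene position, five groups. It sets quantities side by side for these members and assigns no cause to any of them. Two questions are open. How high is the climb to the transition state in each member? And which other quantity changes from one member to the next?

Energies now enter, and with them the convention: here the level is ωB97M-V/def2-TZVP//B3LYP-D3(BJ)/def2-SVP in the gas phase, energies are told in electronic energy and a barrier is measured from the complex of the two partners, save where something else is named. The members are compared by their exo transition states, and the endo ones are left out. Endo and exo go by the alkene's methyl group here, and not by the group that is varied. The calculation places the members in rising order of the barrier in electronic energy above the complex of the two partners at ωB97M-V/def2-TZVP//B3LYP-D3(BJ)/def2-SVP in the gas phase: the cyclopropyl member, 15.1 kcal/mol, and the methoxymethyl member, 15.1 kcal/mol, and the acetamido member, 15.8 kcal/mol, and the ethoxy member, 16.0 kcal/mol, and the ethyl member, 16.1 kcal/mol, about the same. These values span a range of 1.0 kcal/mol between the lowest and the highest value of the barrier in electronic energy above the complex of the two partners at ωB97M-V/def2-TZVP//B3LYP-D3(BJ)/def2-SVP in the gas phase in the series. Beside that spread stands a range of 1.3 kcal/mol between the lowest and the highest value of the barrier in electronic energy above the complex of the two partners at B3LYP-D3(BJ)/def2-SVP in the gas phase in the series.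

How does the reaction energy run over the same five members? The computed values stand in rising order of the reaction energy in electronic energy between the minima at the two ends of the path at ωB97M-V/def2-TZVP//B3LYP-D3(BJ)/def2-SVP in the gas phase: the ethyl member, -39.0 kcal/mol; the cyclopropyl member, -37.8 kcal/mol, and the ethoxy member, -37.4 kcal/mol, about the same; the methoxymethyl member, -34.6 kcal/mol; the acetamido member, -31.2 kcal/mol.

Next comes the transition state itself. By bond order is meant the Wiberg bond order in the IAO basis, at B3LYP-D3(BJ)/def2-SVP. Where does each new bond stand there, group by group? The three members with a carbon on C8 show C4-C5 at 2.12 Å at the transition state of the ethyl member, C4-C5 at 2.10 Å at the transition state of the methoxymethyl member and C4-C5 at 2.11 Å at the transition state of the cyclopropyl member. The members with a nitrogen and an oxygen on C8 show C4-C5 at 2.09 Å at the transition state of the acetamido member and C4-C5 at 2.08 Å at the transition state of the ethoxy member. The other new bond stands in rising order of the length of N3-C8 at the transition state: the methoxymethyl member, 2.40 Å, and the cyclopropyl member, 2.41 Å, and the ethyl member, 2.41 Å, about the same; the acetamido member, 2.49 Å; the ethoxy member, 2.53 Å.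

How evenly do the two bonds change? The optimised structures arrange the members in rising order of the synchronicity at the transition state: the ethoxy member, 0.55, and the acetamido member, 0.57, about the same; the cyclopropyl member, 0.70, and the methoxymethyl member, 0.70, and the ethyl member, 0.72, about the same.

Where on the path does the saddle point lie? The transition state is early in all five members. For the two members with a nitrogen or an oxygen on C8, on average the two forming bonds stand at 31% of their change in bond order at the transition state of the ethoxy member, and on average the two forming bonds stand at 31% of their change in bond order at the transition state of the acetamido member. Among the members with a carbon on C8, on average the two forming bonds stand at 33% of their change in bond order at the transition state of the ethyl member; on average the two forming bonds stand at 33% of their change in bond order at the transition state of the methoxymethyl member; and on average the two forming bonds stand at 33% of their change in bond order at the transition state of the cyclopropyl member.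

Which of the two new bonds has come further? For the members joined through nitrogen and oxygen, at the transition state of the acetamido member, C4-C5 is further along than N3-C8, and C4-C5 is further along than N3-C8 at the transition state of the ethoxy member. At the transition state of the ethyl member, C4-C5 is further along than N3-C8, and at the transition state of the cyclopropyl member, C4-C5 is further along than N3-C8.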